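Let us start with what is drawn on the board. On the left stands the sulfine `N#CC/[CH:4]=[S+:7]/[O-:5]`. C4 carries one hydrogen and the cyanomethyl chain, and it is double-bonded to S7. S7 in turn carries O5, and the formal charges sit on those two atoms, plus on sulfur and minus on oxygen. We have three atoms in a row, C4, S7 and O5, with the two ends open to a partner. Beside it we draw the alkyne `C[C:3]#[C:6]Br`. C3 bears the methyl group, C6 bears the bromine, and the triple bond joins them.

Each end of the row has to find an alkyne carbon, and we see two ways to do that. We can join C4 to C6 and O5 to C3, as in `N#CC/[CH:4]=[S+:7]/[O-:5].C[C:3]#[C:6]Br>>C[C:3]1=[C:6](Br)[C@H:4](CC#N)[S:7][O:5]1`. We call this the bromo-bearing carbon at carbon path, and it puts the bromine-carrying carbon right beside C4 in the product `C[C:3]1=[C:6](Br)[C@H:4](CC#N)[S:7][O:5]1`. Or we can join C4 to C3 and O5 to C6, as in `N#CC/[CH:4]=[S+:7]/[O-:5].C[C:3]#[C:6]Br>>C[C:3]1=[C:6](Br)[O:5][S:7][C@H:4]1CC#N`. That is the bromo-bearing carbon at oxygen path, with the bromine-carrying carbon beside O5 in `C[C:3]1=[C:6](Br)[O:5][S:7][C@H:4]1CC#N`. Each path makes two new bonds and closes a ring of five atoms: C3, C6, C4, S7 and O5. In both drawn products the carbon-carbon triple bond has become a double bond, and C4-S7 drops to a single bond. What differs between the paths is which alkyne carbon meets which end of the sulfine.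

Here we bring in a blind forecast made from the drawings alone. The forecaster reasoned that the filled frontier orbital of the sulfine would sit mainly on C4. The forecaster argued that the methyl group would donate into C3 and that the bromine would withdraw inductively from C6. It reasoned that C6 would be the more electrophilic alkyne carbon, with the larger coefficient in the empty frontier orbital. The best match should then join C4 to C6 and O5 to C3. The forecaster expected that the bromo-bearing carbon at carbon path would have the lower barrier, and it guessed a size for the gap as well.

The level is ωB97M-V/def2-TZVP//B3LYP-D3(BJ)/def2-SVP in the gas phase and the energies are given in electronic energy, unless something else is named; a barrier is counted from the separated molecules. Concerning the two barriers, the blind forecast that the bromo-bearing carbon at carbon path would have the lower barrier holds: the barrier in electronic energy above the separated molecules at ωB97M-V/def2-TZVP//B3LYP-D3(BJ)/def2-SVP in the gas phase on the bromo-bearing carbon at oxygen path, 23.5 kcal/mol, is higher than that on the bromo-bearing carbon at carbon path, 18.8 kcal/mol. The blind forecast of 2.5 kcal/mol for the gap by which the bromo-bearing carbon at carbon path would lie below the other, both barriers taken in electronic energy above the separated molecules at ωB97M-V/def2-TZVP//B3LYP-D3(BJ)/def2-SVP in the gas phase, came out 2.2 kcal/mol too small.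

Now we walk each path to its saddle point. At each one the reacting atoms form a ring of five atoms. When we speak of how far a bond has come, the bond orders are of Wiberg's kind, in the IAO basis, at B3LYP-D3(BJ)/def2-SVP.

Take the path that joins C4 to C6. Its saddle point shows C4-C6 at 2.27 Å and O5-C3 at 2.22 Å at the transition state of the bromo-bearing carbon at carbon path. C4-C6 has made 31% of its change in bond order, and O5-C3 has made 24% of its change in bond order.

Turn now to the path that joins C4 to C3. Here the saddle point shows C4-C3 at 2.28 Å and O5-C6 at 2.20 Å at the transition state of the bromo-bearing carbon at oxygen path. C4-C3 has made 31% of its change in bond order, and O5-C6 has made 24% of its change in bond order.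

Where do these saddle points stand on the way from the separated partners to the ring? The transition state is early in both paths.

We set the two paths side by side on the board. Taking their barriers together, the barrier in electronic energy above the separated molecules at ωB97M-V/def2-TZVP//B3LYP-D3(BJ)/def2-SVP in the gas phase of the bromo-bearing carbon at oxygen path lies 4.7 kcal/mol above that of the bromo-bearing carbon at carbon path. The bromo-bearing carbon at carbon path is favoured over the bromo-bearing carbon at oxygen path, of the paths computed.

We still have the two rings on the board, and we can ask how each compares with the starting pair. The reaction energy in electronic energy between the separate, relaxed molecules of the two sides at ωB97M-V/def2-TZVP//B3LYP-D3(BJ)/def2-SVP in the gas phase on the bromo-bearing carbon at oxygen path, -57.8 kcal/mol, is higher than that on the bromo-bearing carbon at carbon path, -62.0 kcal/mol.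

How high do the two barriers stand with the method that gave us the geometries? The barrier in electronic energy above the separated molecules at B3LYP-D3(BJ)/def2-SVP in the gas phase on the bromo-bearing carbon at oxygen path, 13.2 kcal/mol, is higher than that on the bromo-bearing carbon at carbon path, 8.3 kcal/mol.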